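The drawing `C[C:7]1=[CH:12][CH:9]=[C:5](C(F)(F)F)[CH2:8][CH2:3]1.O=C1OC(=O)[CH:13]=[CH:11]1>>C[c:7]1[cH:12][cH:9][c:5](C(F)(F)F)[cH:8][cH:3]1.O=C1OC(=O)[CH2:13][CH2:11]1` puts a methyl group on C7 and a trifluoromethyl group on C5 of a six-membered ring. C3 stands beside C7 and C8 stands beside C5. These two neighbours are the saturated carbons of that ring, bonded to each other, with H3 on C3 and H8 on C8. The partner is a five-membered ring built from one ring oxygen, two carbonyl carbons, C11 and C13. Each of C11 and C13 carries one hydrogen and is bonded to one of the carbonyl groups.

Which bonds must change between the two sides? The labels settle that. H8 starts on C8 and ends on C11, and H3 starts on C3 and ends on C13. Two bonds to hydrogen break, H8-C8 and C3-H3, and two form, H8-C11 and H3-C13. C11-C13 drops to a single bond, C8-C3 gains double-bond character, and the six-membered ring appears on the right as a benzene ring.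

As drawn, from left to right, this step is a transfer of two hydrogens from a dihydroarene to an alkene, drawn as one step.

The saddle point and the minima on both sides were optimised at B3LYP-D3(BJ)/def2-SVP. How high does that saddle point stand, and how far apart do the two sides of the drawing lie? Unless the sentence names something else, read every energy as electronic energy at B3LYP-D3(BJ)/def2-SVP in the gas phase and every barrier as measured from the separated molecules. In the calculation the step carries a barrier of 17.1 kcal/mol above the separated molecules, in electronic energy at B3LYP-D3(BJ)/def2-SVP in the gas phase. For the overall change it has a reaction energy that comes to -35.0 kcal/mol between the separate, relaxed molecules of the two sides, in electronic energy at B3LYP-D3(BJ)/def2-SVP in the gas phase.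

Do these values stay put when the level changes, and if they move, in which direction and by how much? From here on the optimised structures stay as they are.

What does M06-2X/6-31G(d) give? Computed on those structures, the step carries a barrier of 25.6 kcal/mol above the separated molecules, in electronic energy at M06-2X/6-31G(d)//B3LYP-D3(BJ)/def2-SVP in the gas phase. The overall change comes out as a reaction energy that comes to -35.5 kcal/mol between the separate, relaxed molecules of the two sides, in electronic energy at M06-2X/6-31G(d)//B3LYP-D3(BJ)/def2-SVP in the gas phase. Going from B3LYP-D3(BJ)/def2-SVP to M06-2X/6-31G(d)//B3LYP-D3(BJ)/def2-SVP, in electronic energy in the gas phase, raises the barrier, counted from the separated molecules, by 8.5 kcal/mol.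

One level remains, and the same two questions go to ωB97X-D/def2-SVP. Here the step carries a barrier of 21.6 kcal/mol above the separated molecules, in electronic energy at ωB97X-D/def2-SVP//B3LYP-D3(BJ)/def2-SVP in the gas phase. The overall change stands at a reaction energy that comes to -35.8 kcal/mol between the separate, relaxed molecules of the two sides, in electronic energy at ωB97X-D/def2-SVP//B3LYP-D3(BJ)/def2-SVP in the gas phase. Going from B3LYP-D3(BJ)/def2-SVP to ωB97X-D/def2-SVP//B3LYP-D3(BJ)/def2-SVP, in electronic energy in the gas phase, raises the barrier, counted from the separated molecules, by 4.5 kcal/mol.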